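`[H]/N=[C:2](/C)[CH:1]=C.CCC(C)[OH:9]`

Which atoms make up the ring in which the bonds change? At the saddle point of this step the reacting atoms C1, C2, O9 and H9 form a ring of four atoms, and the reaction as drawn is `[H]/N=[C:2](/C)[CH:1]=C.CCC(C)[OH:9]>>[H]/N=[C:2](/C)[O:9]C(C)CC.C=[CH2:1]`.

In this step, as in every member of its class, a carbon-hydrogen bond forms, a carbon-oxygen bond forms, a carbon-carbon bond breaks and a hydrogen-oxygen bond breaks; the members are steps that start from two molecules, all from a public data set and recomputed here. In the steps of one class the same bonds change and the same ones share an atom; the members have at most 10 non-hydrogen atoms.

What is the molecule that carries C1 and C2? It is an imine, `[H]/N=[C:2](/C)[CH:1]=C`. C2 stands at the double bond to nitrogen, and that nitrogen bears one hydrogen. Beside the nitrogen, C2 bears a methyl group and C1. C1 is the inner carbon of a vinyl group: it bears one hydrogen and a double bond to a terminal methylene carbon.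

What is its partner? It is a secondary alcohol, `CCC(C)[OH:9]`. O9 bears H9 and a carbon that also carries a methyl group, an ethyl group and one hydrogen.

Which bonds change between these atoms? In the imine, C2-C1 breaks, and in the alcohol, O9-H9 breaks. Between the two molecules, O9-C2 forms and H9-C1 forms.

What do the two products bear that is new? One product is an imidate, `[H]/N=[C:2](/C)[O:9]C(C)CC`, in which the new O9-C2 bond gives C2 an oxygen where C1 stood. The other is ethylene, `C=[CH2:1]`, in which the new H9-C1 bond gives C1 a second hydrogen.

In this class two molecules meet at the saddle point; its barriers here are measured from the separated molecules, at B3LYP-D3(BJ)/def2-SVP, gas phase, on that level's own geometries and harmonic frequencies. Vibrations keep half a quantum each even at absolute zero: the zero-point energy; its change on the way to the saddle point goes into the barrier. A correction of -4.2 kcal/mol leads from this step's barrier of 75.0 kcal/mol in electronic energy to 70.8 kcal/mol with zero-point energy. -3.2 kcal/mol is the median correction over 66 of the class's steps, and -4.1 kcal/mol to -1.3 kcal/mol holds four in five of them; the step told here lies under that range. Taking 3.2 kcal/mol off the electronic barrier of each of these steps gave the one with zero-point energy to within 1.9 kcal/mol in at least four cases in five: the margin to keep. Tried on this step: 75.0 kcal/mol with 3.2 kcal/mol taken off comes to 71.8 kcal/mol; the calculation gives 70.8 kcal/mol: 1.0 kcal/mol off, inside the margin; the margin is the greater distance from the median to an end of the range, so a step past the end nearer the median may still fall inside it. With the geometries unchanged, a better level, ωB97M-V/def2-TZVP, gives this step an electronic barrier of 84.4 kcal/mol.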